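Question: starting from `F[B-:5](F)([CH2:7][CH:4]=[CH2:9])[N+:8](CC1OCCO1)=[CH2:3]`, with the allyl shift computed over a chair and over a boat, how do the two transition states differ and how high is each barrier?

Both paths start from this one structure and change the same bonds; they differ by name, the allyl shift over the chair and the allyl shift over the boat. The reaction as drawn is `F[B-:5](F)([CH2:7][CH:4]=[CH2:9])[N+:8](CC1OCCO1)=[CH2:3]>>F[B:5](F)[N:8](CC1OCCO1)[CH2:3][CH2:9][CH:4]=[CH2:7]`. C9-C3 forms and C7-B5 breaks.

Read the reactant atom by atom. B5 bears two fluorines, N8 and C7, and it carries the formal negative charge. N8 carries the formal positive charge, is doubly bonded to the methylene carbon C3, and also bears a methylene group attached to a five-membered ring with two oxygen atoms. C7 is joined to C4, and C4 is doubly bonded to the terminal carbon C9. In the product the formal charges are gone: B5 has three bonds, to the two fluorines and to N8, and C3 runs on through C9 and C4 to a terminal double bond at C7. C4-C7 rises to a double bond, C9-C4 drops to a single bond, and N8-C3 drops to a single bond.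

The atoms that react form a ring of six: C3, N8, B5, C7, C4 and C9. At the saddle point these six atoms lie roughly as in the chair form of cyclohexane on one path and roughly as in the boat form on the other.

To compare the bonds, note that by bond order is meant the Wiberg bond order in the IAO basis, at B3LYP-D3(BJ)/def2-SVP. Three questions are open. How long are C9-C3 and C7-B5 at each transition state? How far has C7-B5 come on the way to its product bond order? How high is each barrier?

Take the chair path. Its saddle point shows C9-C3 at 2.15 Å and C7-B5 at 1.78 Å at the transition state of the allyl shift over the chair path. C7-B5 has covered 27% of the way to its product bond order.

Now the boat path, with the same six ring atoms. Its saddle point shows C9-C3 at 2.14 Å and C7-B5 at 1.89 Å at the transition state of the allyl shift over the boat path. C7-B5 has covered 39% of the way to its product bond order. On this path the two drawn bond changes can also be set against each other: C9-C3 and C7-B5 are about equally far along at the transition state of the allyl shift over the boat path.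

Set the two saddle points side by side, one bond at a time. For the forming bond, the two paths are about the same in the C9-C3 distance and the share of its change in bond order that C9-C3 has made, all at the transition state. For the breaking bond, C7-B5 at the transition state of the allyl shift over the boat path, 1.89 Å, is longer than that bond at the transition state of the allyl shift over the chair path, 1.78 Å. As for bond order on that bond, the share of its change in bond order that C7-B5 has made at the transition state of the allyl shift over the chair path, 27%, is smaller than that at the transition state of the allyl shift over the boat path, 39%.

Now the energies. Here the level is ωB97M-V/def2-TZVP//B3LYP-D3(BJ)/def2-SVP in the gas phase, energies are told in electronic energy and a barrier is measured from the reactant at its lowest located minimum, save where something else is named. At the product end, the reaction energy in electronic energy between the reactant and the product, each at its lowest located minimum at ωB97M-V/def2-TZVP//B3LYP-D3(BJ)/def2-SVP in the gas phase on the allyl shift over the chair path, -24.5 kcal/mol, and that on the allyl shift over the boat path, -25.3 kcal/mol, are about the same.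

How high are the two barriers? For the two transition states, from the allyl shift over the chair path to the allyl shift over the boat path the barrier in electronic energy above the reactant at its lowest located minimum at ωB97M-V/def2-TZVP//B3LYP-D3(BJ)/def2-SVP in the gas phase goes up by 5.2 kcal/mol, from 10.7 kcal/mol to 15.9 kcal/mol. On these barriers, the allyl shift over the chair path is favoured over the allyl shift over the boat path, of the paths computed. Beside these figures, the barrier in electronic energy above the reactant at its lowest located minimum at B3LYP-D3(BJ)/def2-SVP in the gas phase on the allyl shift over the boat path, 11.2 kcal/mol, is higher than that on the allyl shift over the chair path, 5.5 kcal/mol.

Does the C7-B5 distance at the transition state go along with the barrier in this pair?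

In this pair the lower barrier in electronic energy above the reactant at its lowest located minimum at ωB97M-V/def2-TZVP//B3LYP-D3(BJ)/def2-SVP in the gas phase goes with the shorter C7-B5 distance at the transition state.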